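In `CC(=O)/[CH:2]=[CH:1]/[CH:5]=[CH2:7].c1coc([CH:8]=[O:3])n1>>CC(=O)[C@H:2]1[CH:1]=[CH:5][CH2:7][O:3][C@@H:8]1c1ncco1`, an acetyl group sits on C2, one end of the conjugated four-carbon chain, while the other end, C7, is a plain methylene end. C8 is the carbonyl carbon of an aldehyde and carries an oxazole ring, and O3 is its oxygen. C2-C8 and C7-O3 form, and a six-membered ring closes. C1-C5 rises to a double bond. C2-C1 drops to a single bond, C5-C7 drops to a single bond, and C8-O3 drops to a single bond. As drawn, from left to right, this step is a hetero-Diels-Alder reaction of a diene with a heterodienophile.

From these structures alone, the two partners would seem poorly matched. The forecaster reasoned that the acetyl group would drain electron density from the diene, and that the oxazole ring would activate the aldehyde only modestly. Neither partner would then be pushed toward the other. The barrier should therefore stand above that of a simple butadiene adding to an activated carbonyl. The forecaster judged the carbonyl pi bond to be strong, which would make trading two pi bonds for two sigma bonds less favourable than in the all-carbon case. Lost conjugation of the aldehyde with the oxazole ring and of the enone with the diene should further reduce the gain. The forecaster expected a step that still runs downhill.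

How high is the climb? Unless something else is named, an energy here is an electronic energy at ωB97M-V/def2-TZVP on geometries from B3LYP-D3(BJ)/def2-SVP in the gas phase and a barrier is counted from the separated molecules. The exo transition state, whose acetyl carbonyl group is s-trans to the reacting C2-C1 double bond and whose reacting atoms form a ring of six atoms, has a barrier of 24.1 kcal/mol above the separated molecules, in electronic energy at ωB97M-V/def2-TZVP//B3LYP-D3(BJ)/def2-SVP in the gas phase. The blind forecast of 24.0 kcal/mol for the barrier in electronic energy above the separated molecules at ωB97M-V/def2-TZVP//B3LYP-D3(BJ)/def2-SVP in the gas phase came out 0.1 kcal/mol too low, which counts as a hit.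

The same saddle point can also be evaluated at other levels of theory. Side by side, the barrier in electronic energy above the separated molecules in the gas phase, always with the saddle point and the minima on both sides as optimised at B3LYP-D3(BJ)/def2-SVP, comes to 17.4 kcal/mol at B3LYP-D3(BJ)/def2-SVP, 27.3 kcal/mol at B3LYP/6-31G(d), 20.0 kcal/mol at M06-2X/6-31G(d), 24.5 kcal/mol at ωB97X-D/6-311+G(d,p) and 24.1 kcal/mol at ωB97M-V/def2-TZVP. Each of these values can be set beside the value at the level of the geometry. First, set against B3LYP-D3(BJ)/def2-SVP, B3LYP/6-31G(d)//B3LYP-D3(BJ)/def2-SVP raises the barrier, counted from the separated molecules, by 9.9 kcal/mol; both barriers are in electronic energy in the gas phase. Next, set against B3LYP-D3(BJ)/def2-SVP, M06-2X/6-31G(d)//B3LYP-D3(BJ)/def2-SVP raises the barrier, counted from the separated molecules, by 2.6 kcal/mol; both barriers are in electronic energy in the gas phase. Finally, set against B3LYP-D3(BJ)/def2-SVP, ωB97X-D/6-311+G(d,p)//B3LYP-D3(BJ)/def2-SVP raises the barrier, counted from the separated molecules, by 7.1 kcal/mol; both barriers are in electronic energy in the gas phase.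

Continuum solvent enters last. Going from the gas phase to a conductor-like polarizable continuum model of acetonitrile at B3LYP-D3(BJ)/def2-SVP, in electronic energy, raises the barrier, counted from the separated molecules, by 2.1 kcal/mol. With the second acetonitrile model, going from the gas phase to the SMD (solvation model based on density) continuum model of acetonitrile at B3LYP-D3(BJ)/def2-SVP, in electronic energy, raises the barrier, counted from the separated molecules, by 1.8 kcal/mol. For the nonpolar medium, going from the gas phase to a conductor-like polarizable continuum model of toluene at B3LYP-D3(BJ)/def2-SVP, in electronic energy, raises the barrier, counted from the separated molecules, by 1.2 kcal/mol. The second toluene model completes the set: going from the gas phase to the SMD (solvation model based on density) continuum model of toluene at B3LYP-D3(BJ)/def2-SVP, in electronic energy, raises the barrier, counted from the separated molecules, by 1.4 kcal/mol.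

What remains is where the step leads, the dihydropyran ring of the product. The path ends with a -22.5 kcal/mol reaction energy between the minima at the two ends of the path, in electronic energy at ωB97M-V/def2-TZVP//B3LYP-D3(BJ)/def2-SVP in the gas phase. The same path has a -16.9 kcal/mol reaction energy between the minima at the two ends of the path, in electronic energy at B3LYP-D3(BJ)/def2-SVP in the gas phase. The reaction has a -26.2 kcal/mol reaction energy between the separate, relaxed molecules of the two sides, in electronic energy at ωB97M-V/def2-TZVP//B3LYP-D3(BJ)/def2-SVP in the gas phase. The blind forecast of -23.0 kcal/mol for the reaction energy in electronic energy between the separate, relaxed molecules of the two sides at ωB97M-V/def2-TZVP//B3LYP-D3(BJ)/def2-SVP in the gas phase came out 3.2 kcal/mol too high.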